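Start with what sits on the reacting atoms. `CC[c:1]1o[cH:7][cH:2][cH:9]1` is a furan ring with an ethyl group on C1, while C7, the other ring carbon next to the ring oxygen, carries only hydrogen. `Fc1cccc([CH:4]=[O:5])c1` is an aldehyde, with C4 doubly bonded to O5 and a fluorophenyl ring on C4. The carbonyl adds across C1 and C7 of the furan, and there are two ways to line up its ends.

One of the ortho paths is drawn as `CC[c:1]1o[cH:7][cH:2][cH:9]1.Fc1cccc([CH:4]=[O:5])c1>>CC[C@@:1]12O[C@@H:7]([CH:2]=[CH:9]1)[O:5][C@@H:4]2c1cccc(F)c1`. On the ortho paths C1-C4 forms and C7-O5 forms. This places the aryl-bearing C4 directly on the ethyl-bearing C1.

One of the meta paths is drawn as `CC[c:1]1o[cH:7][cH:2][cH:9]1.Fc1cccc([CH:4]=[O:5])c1>>CC[C@:1]12O[C@H:7]([CH:2]=[CH:9]1)[C@@H:4](c1cccc(F)c1)[O:5]2`. On the meta paths C7-C4 forms and C1-O5 forms. Each pairing comes in an exo and an endo form, which gives four paths: exo ortho, exo meta, endo meta and endo ortho. On each of them C2-C9 rises to a double bond, C1-C9 and C2-C7 drop to single bonds, and C4-O5 drops to a single bond. At each transition state the reacting atoms form a ring of six atoms.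

The forecaster reasoned that the ethyl group on C1 would push electron density into the ring and make C7 the most nucleophilic site. It expected that C7-C4 would form most readily, with O5 closing onto C1. The forecaster thought that the meta pairing would also keep the aryl group away from the ethyl group. It argued that the ortho pairing would put those two groups side by side and raise the barrier. Within the meta pairing it expected that contact between the fluorophenyl ring and the furan ring would put the endo path lowest, with the exo path close behind. Within the ortho pairing it expected that the endo path would bring the aryl group and the ethyl group too close, and that this path would stand highest of the four.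

On the energies, the level is ωB97M-V/def2-TZVP//B3LYP-D3(BJ)/def2-SVP in the gas phase, the energies are given in electronic energy and a barrier is counted from the separated molecules, unless something else is named. The blind forecast that the barriers would rise in the order the endo meta path, the exo meta path, the exo ortho path and the endo ortho path holds as far as the calculation tells them apart: in rising order of the barrier in electronic energy above the separated molecules at ωB97M-V/def2-TZVP//B3LYP-D3(BJ)/def2-SVP in the gas phase: the endo meta path, 21.2 kcal/mol, and the exo meta path, 22.0 kcal/mol, about the same; the endo ortho path, 23.1 kcal/mol, and the exo ortho path, 24.1 kcal/mol, about the same.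

Now the two meta paths on their own. The barrier in electronic energy above the separated molecules at ωB97M-V/def2-TZVP//B3LYP-D3(BJ)/def2-SVP in the gas phase of the endo meta path and that of the exo meta path lie 0.8 kcal/mol apart, which counts as about the same. The endo meta path and the exo meta path lie too close to name a winner. Turning to the endo ortho path, the barrier in electronic energy above the separated molecules at ωB97M-V/def2-TZVP//B3LYP-D3(BJ)/def2-SVP in the gas phase of the endo meta path lies 1.9 kcal/mol below that of the endo ortho path. With the exo ortho path in view, the barrier in electronic energy above the separated molecules at ωB97M-V/def2-TZVP//B3LYP-D3(BJ)/def2-SVP in the gas phase of the endo meta path lies 2.9 kcal/mol below that of the exo ortho path.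

What do the four transition states look like? Charges are IAO charges and bond orders are Wiberg bond orders in the IAO basis, at B3LYP-D3(BJ)/def2-SVP. The transition state is central in all four paths.

Now the new bonds and the furan carbons, path by path. On the exo ortho path, C1-C4 has made 59% of its change in bond order at the transition state of the exo ortho path, and C7-O5 has made 50% of its change in bond order. The two furan carbons there carry a charge of 0.18 e on C1 and a charge of 0.19 e on C7.

On the exo meta path, C7-C4 has made 63% of its change in bond order at the transition state of the exo meta path, and C1-O5 has made 43% of its change in bond order. Its furan carbons show a charge of 0.33 e on C1 and a charge of 0.03 e on C7.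

On the endo meta path, C7-C4 has made 64% of its change in bond order at the transition state of the endo meta path, and C1-O5 has made 43% of its change in bond order. The calculation has a charge of 0.34 e on C1 and a charge of 0.03 e on C7.

On the endo ortho path, C1-C4 has made 61% of its change in bond order at the transition state of the endo ortho path, and C7-O5 has made 47% of its change in bond order. Here the furan carbons carry a charge of 0.18 e on C1 and a charge of 0.19 e on C7.

Now the products. Next comes a reaction energy on the exo ortho path of 2.4 kcal/mol in electronic energy between the separate, relaxed molecules of the two sides at ωB97M-V/def2-TZVP//B3LYP-D3(BJ)/def2-SVP in the gas phase. Beside it stands a reaction energy on the exo meta path of 1.1 kcal/mol in electronic energy between the separate, relaxed molecules of the two sides at ωB97M-V/def2-TZVP//B3LYP-D3(BJ)/def2-SVP in the gas phase. Then there is a reaction energy on the endo meta path of 0.9 kcal/mol in electronic energy between the separate, relaxed molecules of the two sides at ωB97M-V/def2-TZVP//B3LYP-D3(BJ)/def2-SVP in the gas phase. The fourth entry is a reaction energy on the endo ortho path of 2.0 kcal/mol in electronic energy between the separate, relaxed molecules of the two sides at ωB97M-V/def2-TZVP//B3LYP-D3(BJ)/def2-SVP in the gas phase.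

Does the reaction energy go along with the barrier here?

Among the four paths, in every pair that differs in both, the lower barrier in electronic energy above the separated molecules at ωB97M-V/def2-TZVP//B3LYP-D3(BJ)/def2-SVP in the gas phase goes with the lower reaction energy between the separate, relaxed molecules of the two sides; in one further pair the barrier differs though the reaction energy does not.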